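`CC[C:2]([CH:9]=[CH2:6])=[N+:5]=[N-:3]`

C6-N3 is the one bond you have to make in `CC[C:2]([CH:9]=[CH2:6])=[N+:5]=[N-:3]>>CC[C:2]1=[CH:9][CH2:6][N:3]=[N:5]1`, and no bond has to be broken. The step drawn here, read from left to right, is a 1,5-electrocyclisation of a vinyldiazo compound to a 3H-pyrazole. What do you start from? C2 carries an ethyl group, the vinyl group through C9, and the diazo unit through N5. The vinyl group ends in C6, a methylene end, and C9 bears one hydrogen. In the diazo unit, N5 has the formal positive charge and the terminal N3 has the formal negative charge. What must the other bonds do? C6-C9 drops to a single bond, C9-C2 rises to a double bond, and C2-N5 drops to a single bond. What is new in the product? It has a five-membered ring and no formal charges, and the methylene carbon C6 is now bonded to N3. Barriers from the reactant at its lowest located minimum, in electronic energy, in the gas phase, on geometries optimised at B3LYP-D3(BJ)/def2-SVP. This step's barrier is 28.9 kcal/mol at M06-2X/def2-TZVP and 25.0 kcal/mol at ωB97M-V/def2-TZVP: it moves by -3.9 kcal/mol. Eight of ten of the 65 steps of its class computed alike show a move between -3.8 kcal/mol and -3.0 kcal/mol, with a median of -3.4 kcal/mol: this step lies under the lower end of that span. Take the barrier at M06-2X/def2-TZVP of a next step computed alike and add the median of its class; the barrier at ωB97M-V/def2-TZVP should lie within 0.4 kcal/mol of that: eight of ten or more of the counted steps lay inside. With nothing added this step's barriers at M06-2X/def2-TZVP and at ωB97M-V/def2-TZVP lie 3.9 kcal/mol apart; once the median is added the distance is 0.5 kcal/mol (the sum: 25.5 kcal/mol): outside the allowance. This step is one of the 65 steps counted.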